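Two bonds have to be made in `O=c1o[cH:4][cH:1][cH:6][c:7]1F.C[C:3]#[C:9]Br>>C[C:3]1=[C:9](Br)[C@@H:4]2OC(=O)[C@@:7]1(F)[CH:6]=[CH:1]2`: C7-C3 and C4-C9. As drawn, from left to right, this step is a Diels-Alder reaction of a 2-pyrone with an alkyne. The pyrone `O=c1o[cH:4][cH:1][cH:6][c:7]1F` is a six-membered ring of five carbons and one oxygen, in which the carbonyl carbon stands between the ring oxygen and C7. Its diene runs C7, C6, C1, C4, with fluorine on C7 and one hydrogen on each of C6, C1 and C4; C4 is also bonded to the ring oxygen. The alkyne `C[C:3]#[C:9]Br` carries a methyl group on C3 and bromine on C9. Each new bond links a ring carbon to an alkyne carbon: fluorine-bearing C7 to methyl-bearing C3, and oxygen-bearing C4 to bromine-bearing C9. C7-C6 drops to a single bond, C1-C4 drops to a single bond, and C6-C1 rises to a double bond. C3-C9, a triple bond in the alkyne, is a double bond in the product `C[C:3]1=[C:9](Br)[C@H:4]2[CH:1]=[CH:6][C@:7]1(F)C(=O)O2`. There, C4 and C7 are the bridgeheads of a bicyclic skeleton with three two-atom bridges: C9 and C3, C1 and C6, and the ring oxygen with the carbonyl carbon. The level is B3LYP-D3(BJ)/def2-SVP throughout, and the kind of energy is electronic; the geometries are those optimised in the gas phase, and a solvent model enters by single-point energies on them; each barrier stands above the separated molecules. This step's barrier stands at 15.7 kcal/mol in the gas phase and at 17.3 kcal/mol in a conductor-like polarizable continuum model of acetonitrile, a shift of +1.6 kcal/mol with the change of medium. Looking at all 389 counted steps of this class, a median shift of +1.3 kcal/mol is found, and a span of +0.4 kcal/mol to +2.2 kcal/mol for eight of ten; this step is one of the counted; it lies within that span. If a further step of this class is in question, add 1.3 kcal/mol to the value in the gas phase, and the result estimates that step's barrier in the conductor-like model of acetonitrile, the margin being 0.9 kcal/mol, the farthest that the span runs from its median; the margin speaks of the shift alone and leaves open whether the continuum model is right; with 0.9 kcal/mol of margin on 1.3 kcal/mol, eight cases of ten share the sign of the shift, while its size runs from +0.4 kcal/mol to +2.2 kcal/mol. Worked through for this step, 15.7 kcal/mol plus 1.3 kcal/mol equals 17.0 kcal/mol; in the conductor-like model of acetonitrile the calculation finds 17.3 kcal/mol, so that 0.3 kcal/mol lies between the two, inside the margin; had nothing been added, 1.6 kcal/mol would lie between the two.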